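A: Given `c1(c(ccc(-c2cc3c([n:5]c2)c(sn3)OC2CCCCC2)c1)OC)OC.C[CH2:1][Br:3]>>c1(OC)cc(ccc1OC)-c1c[n+:5]([CH2:1]C)c2c(snc2c1)OC1CCCCC1.[Br-:3]`, how high is the climb for this step?

B: Which bonds change?

A: One bond forms, N5-C1, and one breaks, C1-Br3. In the product N5 bears the ethyl group and Br3 stands as bromide. The drawing shows a substitution of halide by the ring nitrogen of a pyridine-type ring.

B: What sits on the reacting atoms?

A: C1 is a methylene carbon carrying a methyl group and the bromine. N5 is a nitrogen of a six-membered ring, with two carbon neighbours: a ring-fusion carbon and a carbon with one hydrogen. The fused five-membered ring holds sulfur and a second nitrogen. The cyclohexyloxy group stands on that ring, on the carbon next to the fusion carbon beside N5. The dimethoxyphenyl group stands on the six-membered ring.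

B: How long are the two bonds at the transition state, and how far has each changed?

A: GFN2-xTB provided charges and Wiberg bond orders. The computed structure shows N5-C1 measuring 1.98 Å and C1-Br3 at 2.57 Å at the saddle point, with an N5-C1 bond order of 0.38 and a C1-Br3 bond order of 0.47.

B: What do those distances stand against?

A: The calculation shows C1-Br3 of length 1.96 Å at the path's reactant end and an N5-C1 distance of 1.49 Å at the end of the path.

B: What angle do N5, C1 and Br3 make?

A: Those three atoms show an angle N5-C1-Br3 of 160° at the saddle.

B: Which partner gives electrons?

A: In the calculation, the substrate has given up charge at the saddle point, and the bromoethane has taken up charge at the transition state.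

B: Now the climb itself.

A: Energies and structures rest on a neural network potential named OrbMol v2. Gas-phase electronic energy is meant, counted from the isolated molecules, unless noted. This step has a barrier that comes to 24.7 kcal/mol. The barrier is that of a single initial conformer. The potential was built to copy ωB97M-V with def2-TZVPD.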